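The bonds that have to be made and broken can be read off `C/[N:5]=[CH:6]/[CH:3]=[C:9](/c1ccco1)[O:1][SiH:8](C)C>>C[N:5](/[CH:6]=[CH:3]\[C:9](c1ccco1)=[O:1])[SiH:8](C)C`: N5-Si8 forms and O1-Si8 breaks. As drawn, from left to right, this step is a 1,5-shift of a silyl group from oxygen to nitrogen. The starting molecule is a silyl enol ether and an imine in one open chain, and the five chain atoms that take part run O1, C9, C3, C6, N5. At one end, O1 is bonded to C9 and carries the silyl group. Si8 bears one hydrogen and two methyl groups, and it keeps all three through the step. C9 bears O1 and a furan ring, joined through the ring carbon next to the ring oxygen. That five-membered ring takes no part in the bond changes. C3 and C6 each bear one hydrogen, and a single bond joins them. At the other end, N5 has a double bond to C6 and carries one methyl group. As drawn, C6 and O1 stand cis across the double bond between C3 and C9, and the methyl group on N5 stands trans to C3 across the double bond between N5 and C6. Neither molecule carries a formal charge. In the product, `C[N:5](/[CH:6]=[CH:3]\[C:9](=[O:1])c1ccco1)[SiH:8](C)C`, the silyl group sits on N5, which now bears that group, its methyl group and C6. C9-O1 rises to a double bond and makes a ketone next to the furan ring, with C3-C9 dropped to a single bond. C6-C3 rises to a double bond, drawn with N5 and C9 cis, and N5-C6 drops to a single bond. Barriers from the reactant at its lowest located minimum, in electronic energy, in the gas phase, on geometries optimised at B3LYP-D3(BJ)/def2-SVP. This step's barrier reads 6.8 kcal/mol at B3LYP/def2-SVP and 5.8 kcal/mol at B3LYP-D3(BJ)/def2-SVP, a move by -1.0 kcal/mol. That move has a median of -1.5 kcal/mol in its class (37 steps computed alike) and runs from -5.9 kcal/mol to -1.0 kcal/mol in eight of ten: this step lies at the upper edge of that span. The barrier at B3LYP/def2-SVP with the class's median added came within 4.4 kcal/mol of the barrier at B3LYP-D3(BJ)/def2-SVP in eight of ten or more of these steps: allow for as much on a next step of the class. Tried on this step: 5.3 kcal/mol expected, 5.8 kcal/mol found at B3LYP-D3(BJ)/def2-SVP: off by 0.5 kcal/mol, inside the allowance.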